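`Cl[C:7]1=[CH:4]C[CH:1]=[CH:6]1.COC(=O)[C:3](SC)=[CH2:8]`

Let us start with the groups on the reacting atoms. C3 carries a methoxycarbonyl group and a methylthio group, and its partner C8 is a methylene end. In the five-membered ring, C4 and C1 each carry one hydrogen, and the chlorine stands on C7, which is bonded to C4. The change on the board is `Cl[C:7]1=[CH:4]C[CH:1]=[CH:6]1.COC(=O)[C:3](SC)=[CH2:8]>>COC(=O)[C@:3]1(SC)[C@@H:4]2C[C@@H:1]([CH:6]=[C:7]2Cl)[CH2:8]1`. C4-C3 and C1-C8 are the two new bonds. C3-C8 drops to a single bond, C4-C7 and C6-C1 each drop to a single bond, and C7-C6 rises to a double bond. At the transition state the reacting atoms form a ring of six atoms, and its shape is exo, with the ester carbonyl group s-cis to the C3-C8 double bond.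

The step drawn here, read from left to right, is a Diels-Alder reaction.

How high is the barrier of this saddle point? Which number do we mean by that word, and where do the others stand beside it?

To fix our terms, what follows is electronic energy at ωB97M-V/def2-TZVP on geometries from B3LYP-D3(BJ)/def2-SVP in the gas phase, with each barrier counted from the separated molecules, wherever nothing else is named. The calculation finds a barrier of 11.7 kcal/mol above the separated molecules, in electronic energy at ωB97M-V/def2-TZVP//B3LYP-D3(BJ)/def2-SVP in the gas phase.

Now we walk through the kinds of energy. Zero-point energy brings us to a barrier of 13.5 kcal/mol above the separated molecules, in electronic energy with zero-point energy at ωB97M-V/def2-TZVP//B3LYP-D3(BJ)/def2-SVP in the gas phase. Enthalpy gives a barrier of 12.8 kcal/mol above the separated molecules, in enthalpy at ωB97M-V/def2-TZVP//B3LYP-D3(BJ)/def2-SVP in the gas phase. In free energy the saddle point carries a barrier of 27.4 kcal/mol above the separated molecules, in free energy (harmonic, 1 atm) at ωB97M-V/def2-TZVP//B3LYP-D3(BJ)/def2-SVP in the gas phase.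

Then come the low modes. The treatment after Grimme places each vibration's entropy between that of a harmonic oscillator and that of a free rotor, closer to the rotor the softer the vibration, while zero-point energy and enthalpy stay harmonic. With that treatment the saddle point carries a barrier of 27.8 kcal/mol above the separated molecules, in free energy (low modes after Grimme, 1 atm) at ωB97M-V/def2-TZVP//B3LYP-D3(BJ)/def2-SVP in the gas phase.

Next we change the standard state. The harmonic treatment gives a barrier of 25.5 kcal/mol above the separated molecules, in free energy (harmonic, 1 M) at ωB97M-V/def2-TZVP//B3LYP-D3(BJ)/def2-SVP in the gas phase. The treatment of low modes gives a barrier of 25.9 kcal/mol above the separated molecules, in free energy (low modes after Grimme, 1 M) at ωB97M-V/def2-TZVP//B3LYP-D3(BJ)/def2-SVP in the gas phase.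

Now we hold the geometries and change the level. Keeping the structures of the saddle point and of the minima on both sides as B3LYP-D3(BJ)/def2-SVP gave them, the barrier in electronic energy above the separated molecules in the gas phase is 2.8 kcal/mol at B3LYP-D3(BJ)/def2-SVP, 3.9 kcal/mol at B3LYP-D3(BJ)/6-31G(d), 10.9 kcal/mol at ωB97X-D/6-311+G(d,p), 12.9 kcal/mol at ωB97X-D/def2-TZVP and 11.7 kcal/mol at ωB97M-V/def2-TZVP. Measured against the geometry's own level, in electronic energy in the gas phase, the change from B3LYP-D3(BJ)/def2-SVP to B3LYP-D3(BJ)/6-31G(d)//B3LYP-D3(BJ)/def2-SVP raises the barrier, counted from the separated molecules, by 1.1 kcal/mol. On the same comparison, in electronic energy in the gas phase, the change from B3LYP-D3(BJ)/def2-SVP to ωB97X-D/6-311+G(d,p)//B3LYP-D3(BJ)/def2-SVP raises the barrier, counted from the separated molecules, by 8.1 kcal/mol. Likewise, in electronic energy in the gas phase, the change from B3LYP-D3(BJ)/def2-SVP to ωB97X-D/def2-TZVP//B3LYP-D3(BJ)/def2-SVP raises the barrier, counted from the separated molecules, by 10.1 kcal/mol.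

Solvent comes last, with two continuum models for each of two solvents. We begin with one solvent, where the barrier, counted from the separated molecules, moves by 0.7 kcal/mol on the way from the gas phase into a conductor-like polarizable continuum model of toluene, at B3LYP-D3(BJ)/def2-SVP, in electronic energy: the two values count as about the same. With the second model of that solvent, the barrier, counted from the separated molecules, rises by 1.3 kcal/mol on the way from the gas phase into the SMD (solvation model based on density) continuum model of toluene, at B3LYP-D3(BJ)/def2-SVP, in electronic energy. Turning to the other solvent, the barrier, counted from the separated molecules, rises by 1.3 kcal/mol on the way from the gas phase into a conductor-like polarizable continuum model of acetonitrile, at B3LYP-D3(BJ)/def2-SVP, in electronic energy. With its second model, the barrier, counted from the separated molecules, rises by 1.4 kcal/mol on the way from the gas phase into the SMD (solvation model based on density) continuum model of acetonitrile, at B3LYP-D3(BJ)/def2-SVP, in electronic energy.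

Where does the step lead? The path closes with a -25.3 kcal/mol reaction energy between the minima at the two ends of the path, in electronic energy at ωB97M-V/def2-TZVP//B3LYP-D3(BJ)/def2-SVP in the gas phase. The same path shows a -21.5 kcal/mol reaction energy between the minima at the two ends of the path, in electronic energy at B3LYP-D3(BJ)/def2-SVP in the gas phase.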